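`C[C:2](C)([CH3:5])[C@:7](C)(O)[C:8](=O)O`

On C7 of the starting molecule sit a tert-butyl group, a carboxyl group, a methyl group and a hydroxyl group: `C[C:2](C)([CH3:5])[C@:7](C)(O)[C:8](=O)O>>C[C:2](C)=[C:7](C)O.O=[C:8](O)[CH3:5]`. A carbon-carbon bond forms, two carbon-carbon bonds break and a carbon-carbon single bond becomes a double bond: this step and the other members of its class, steps that start from one molecule, taken from two public data sets and computed anew, share this pattern of bonds. In the steps of one class the same bonds change and the same ones share an atom; the members have at most 10 non-hydrogen atoms.

The starting molecule is an alpha-hydroxy carboxylic acid. C7 carries four different groups and is its stereocentre, drawn with one defined configuration. C2 is the central carbon of the tert-butyl group: a quaternary carbon bonded to C7, to the labelled methyl carbon C5 and to two unlabelled methyl groups. C8 is the carbon of the acid group, with one doubly bonded oxygen and one hydroxyl oxygen. Neither C2 nor C7 bears a hydrogen atom. C7 and C2 form the central pair of the reacting atoms, with C8 attached to C7 and C5 attached to C2. C5 and C8 are unbonded in the drawing, and C2 and C7 lie between them.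

The methyl group of C5 moves from C2 to C8. C2-C5 breaks, C7-C8 breaks, and C5-C8 forms as a new bond. C7-C2 rises to a double bond. At the saddle point the reacting atoms C2, C5, C8 and C7 form a ring of four atoms. One molecule gives two. The first is the enol `C[C:2](C)=[C:7](C)O`, whose new double bond has two methyl groups on C2 and a methyl and a hydroxyl group on C7. The second is acetic acid, `[CH3:5][C:8](=O)O`, in which C8 now bears the methyl carbon C5. The enol has no stereocentre.

One level throughout, B3LYP-D3(BJ)/def2-SVP, geometries and harmonic frequencies included; 298.15 K, an ideal gas at 1 atm; in this class one molecule passes through the saddle point; each barrier is taken from the minimum at the reactant end of the path. Three terms lead from the electronic barrier to the free energy of activation: zero-point energy, thermal enthalpy, and minus the temperature times the entropy, each as a change. The electronic barrier of this step, 93.5 kcal/mol, becomes 90.4 kcal/mol in free energy: the correction amounts to -3.1 kcal/mol. Four in five of 406 counted steps of the class show a correction from -3.5 kcal/mol to -1.0 kcal/mol, median -2.1 kcal/mol; this step's correction lies inside that range. An estimate for a further step of the class: its electronic barrier with 2.1 kcal/mol taken off, give or take 1.4 kcal/mol; at least four counted steps in five bear that out. Applied here the rule yields 91.4 kcal/mol, the calculation 90.4 kcal/mol; that leaves 1.0 kcal/mol, which is inside the margin.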